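Which bonds change, and between which named atoms, in the step `COC(=O)Oc1ccc[n:1]c1.C[C:9](=[O:8])[O:3][OH:4]>>COC(=O)Oc1ccc[n+:1]([O-:4])c1.C[C:9]([OH:8])=[O:3]`?

The step drawn here, read from left to right, is an oxidation of a pyridine at nitrogen to its N-oxide by a peracid.

N1-O4 forms, H4-O8 forms, O4-H4 breaks and O4-O3 breaks. The molecule that takes up O4 is a pyridine, a six-membered ring of five carbons and N1. A methyl carbonate group is joined to one ring carbon through an oxygen atom, and the central carbon of that group bears a carbonyl oxygen and a methoxy group. One ring carbon separates the substituted carbon from N1. N1 has two bonded neighbours in the reactant, both of them ring carbons that carry hydrogen, and it bears no substituent. The other reactant is peracetic acid. Its C9 bears a methyl group, is double-bonded to O8 and single-bonded to O3; O3 is joined to O4, and O4 carries H4. O4 passes from O3 to N1, and H4 passes from O4 to O8. In the N-oxide, N1 is drawn with a positive formal charge and O4 with a negative one. The second product is acetic acid, where the former H4 stands on O8. C9-O8 drops to a single bond, which makes O8 the hydroxyl oxygen of that acid. O3-C9 rises to a double bond, which makes O3 its carbonyl oxygen.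

Barriers are told in electronic energy, at B3LYP-D3(BJ)/def2-SVP; the zero of every barrier is the separated molecules; nothing was optimised in a solvent model: the gas-phase geometries are kept, and the energy in such a model is computed on them as they are.

From the gas phase to a conductor-like polarizable continuum model of toluene this step's barrier goes from 13.5 kcal/mol to 11.0 kcal/mol: a change of -2.5 kcal/mol.

Across the 57 steps counted in this class, the median of the shifts is -2.4 kcal/mol, and -2.8 kcal/mol to -1.7 kcal/mol is the span of eight in ten; this step is one of the counted; it lies within that span.

When a further step of the class is taken up, to get the barrier in the conductor-like model of toluene, take 2.4 kcal/mol off the one in the gas phase; the margin that goes with the estimate is 0.7 kcal/mol, the span's greatest distance from the median; the margin speaks of the shift alone and leaves open whether the continuum model is right.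

With this step's own numbers the rule reads 13.5 kcal/mol less 2.4 kcal/mol, or 11.1 kcal/mol, and the calculation in the conductor-like model of toluene has 11.0 kcal/mol, and that leaves 0.1 kcal/mol, inside the margin; the barrier in the gas phase, left as it is, lies 2.5 kcal/mol from the value computed in the conductor-like model of toluene.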